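I start with the drawing: `CC(C)(C)C(=O)[C@H]1C[C@H:9]2[N:2]=[N:6][C@@H:4]1[CH:8]=[N:3]2>>CC(C)(C)C(=O)[C@H]1C[CH:9]=[N:3][CH:8]=[CH:4]1.[N:6]#[N:2]`. In the reactant, C4 is bonded to N6, to C8 and to a ring carbon that carries the tert-butyl ketone group. C9 is bonded to N2, to N3 and to a ring methylene. N2 and N6 form a double-bonded bridge between C9 and C4. C8 and N3 share a double bond. Now I commit to the bookkeeping. C4-N6 and N2-C9 break. N6-N2 ends as the triple bond of dinitrogen. C4-C8 rises to a double bond, C9-N3 rises to a double bond, and N3-C8 drops to a single bond. A ring of six atoms remains.

As drawn, from left to right, this step is a retro-Diels-Alder loss of dinitrogen from the bicyclic adduct of an azine and an alkene.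

What would a forecaster make of this? The forecaster pictured both carbon-nitrogen bonds stretching in one transition state. The forecaster judged those two single bonds relatively weak. The forecaster reasoned that the strengthening nitrogen-nitrogen bond would offset the bond breaking. It expected the developing conjugation across C9, N3, C8 and C4 to offset it as well. The forecaster expected a large release of energy from the triple bond of dinitrogen. The conjugated ring should add to that release.

Now I need numbers. The level is ωB97M-V/def2-TZVP//B3LYP-D3(BJ)/def2-SVP in the gas phase and the energies are given in electronic energy, unless something else is named; a barrier is counted from the reactant at its lowest located minimum.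

How high is the saddle point? The calculation gives an 11.1 kcal/mol barrier in electronic energy above the reactant at its lowest located minimum at ωB97M-V/def2-TZVP//B3LYP-D3(BJ)/def2-SVP in the gas phase. The blind forecast of 16.0 kcal/mol for the barrier in electronic energy above the reactant at its lowest located minimum at ωB97M-V/def2-TZVP//B3LYP-D3(BJ)/def2-SVP in the gas phase came out 4.9 kcal/mol too high.

Where does the count begin? The reactant at its lowest located minimum is one zero. The minimum at the reactant end of the path is a zero of its own. From it I count an 11.0 kcal/mol barrier in electronic energy above the minimum at the reactant end of the path at ωB97M-V/def2-TZVP//B3LYP-D3(BJ)/def2-SVP in the gas phase.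

Now I keep the structures and vary the method. Keeping the structures of the saddle point and of the minima on both sides as B3LYP-D3(BJ)/def2-SVP gave them, the barrier in electronic energy above the reactant at its lowest located minimum in the gas phase is 7.7 kcal/mol at B3LYP-D3(BJ)/def2-SVP, 7.5 kcal/mol at B3LYP/6-31G(d), 9.7 kcal/mol at M06-2X/def2-TZVP, 11.4 kcal/mol at ωB97X-D/def2-TZVP and 11.1 kcal/mol at ωB97M-V/def2-TZVP. I take the shifts in turn. To begin, in electronic energy in the gas phase, the change from B3LYP-D3(BJ)/def2-SVP to B3LYP/6-31G(d)//B3LYP-D3(BJ)/def2-SVP moves the barrier, counted from the reactant at its lowest located minimum, by 0.2 kcal/mol, which counts as about the same. Next, in electronic energy in the gas phase, the change from B3LYP-D3(BJ)/def2-SVP to M06-2X/def2-TZVP//B3LYP-D3(BJ)/def2-SVP raises the barrier, counted from the reactant at its lowest located minimum, by 2.0 kcal/mol. Then, in electronic energy in the gas phase, the change from B3LYP-D3(BJ)/def2-SVP to ωB97X-D/def2-TZVP//B3LYP-D3(BJ)/def2-SVP raises the barrier, counted from the reactant at its lowest located minimum, by 3.7 kcal/mol.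

Where does the step lead? I write down a reaction energy of -36.2 kcal/mol in electronic energy between the minima at the two ends of the path at ωB97M-V/def2-TZVP//B3LYP-D3(BJ)/def2-SVP in the gas phase. Beside it I set a reaction energy of -33.7 kcal/mol in electronic energy between the minima at the two ends of the path at B3LYP-D3(BJ)/def2-SVP in the gas phase. The separate molecules bring a reaction energy of -35.0 kcal/mol in electronic energy between the separate, relaxed molecules of the two sides at ωB97M-V/def2-TZVP//B3LYP-D3(BJ)/def2-SVP in the gas phase. The blind forecast of -48.0 kcal/mol for the reaction energy in electronic energy between the separate, relaxed molecules of the two sides at ωB97M-V/def2-TZVP//B3LYP-D3(BJ)/def2-SVP in the gas phase came out 13.0 kcal/mol too low.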